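Student: What happens to the two molecules in this reaction, and how do I follow it from one side of the arrow to the other?

Tutor: Start from the drawing, and take it atom by atom: `C[N-:3][N+:5]#[C:1]C#N.COC(=O)[C:2]#[N:8]>>COC(=O)[c:2]1[n:3](C)[n:5][c:1](C#N)[n:8]1`. Look at the left-hand partner. N3 carries a methyl group and a formal negative charge. Its neighbour N5 carries a formal positive charge and is joined to C1 by a triple bond. C1 in turn bears a cyano group, and that group appears unchanged on the right of the arrow. So the chain N3, N5, C1 is the reacting part of this molecule. Now the second partner. C2 bears the ester group and is joined to N8 by a triple bond, so its reacting part is the pair C2 and N8.

On the right of the arrow stands one molecule with a five-membered ring that carries the methyl group, the cyano group and the ester group. Going round that ring one meets C2, N3, N5, C1 and N8. Comparing the two sides, two bonds form: C1-N8 and N3-C2.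

The step drawn here, read from left to right, is a 1,3-dipolar cycloaddition of a nitrile imine to a cyano group.

The drawing leaves some matters open, and each gets its question as we go along the path from the reactant end to the product end. Two conventions come into play for the numbers. The level is B3LYP-D3(BJ)/def2-SVP in the gas phase, the energies are given in electronic energy and a barrier is counted from the complex of the two partners, unless something else is named. By bond order is meant the Wiberg bond order in the IAO basis, by charge the IAO charge.

The atoms to watch are C1 and N8, and N3 and C2. 4% into the stretch of the path in which the bonds change, the electronic energy at B3LYP-D3(BJ)/def2-SVP in the gas phase stands at 6.5 kcal/mol above the complex of the two partners; C1-N8 is 2.44 Å long (bond order 0.08), N3-C2 is 2.49 Å long (0.08).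

Where does the transition state lie? 29% of the stretch of the path in which the bonds change lies before the transition state.

How high is the climb to it? The calculation finds a barrier that comes to 9.9 kcal/mol in electronic energy above the complex of the two partners at B3LYP-D3(BJ)/def2-SVP in the gas phase. Beside it stands a barrier that comes to 9.9 kcal/mol in electronic energy above the complex of the two partners at ωB97M-V/def2-TZVP//B3LYP-D3(BJ)/def2-SVP in the gas phase.

How far have the forming bonds changed there? At the transition state the two forming bonds stand, on average, at 18% of their change in bond order; under 40% counts as early and over 60% as late, so it is early; the per cent of the stretch measures something else, the place on the way. As for the path as a whole, the path runs in one stage.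

Now go on along the path and return to C1-N8 and N3-C2. 75% into the stretch of the path in which the bonds change, the electronic energy at B3LYP-D3(BJ)/def2-SVP in the gas phase stands at 28.2 kcal/mol below the complex of the two partners; C1-N8 is 1.58 Å long (bond order 0.99), N3-C2 is 1.75 Å long (0.83). From the point at 75% of that stretch the energy has 53.6 kcal/mol yet to fall to the minimum at the product end of the path. For the step as drawn, the calculation gives a -81.8 kcal/mol reaction energy in electronic energy between the minima at the two ends of the path at B3LYP-D3(BJ)/def2-SVP in the gas phase.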